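`C[C:1]1(C)[C:3](=O)[O:4][C@H:9]1C(F)(F)F`

Two methyl groups sit on C1, and next to it in the ring stands C9, which carries the trifluoromethyl group, one hydrogen and the ring oxygen O4. The other neighbour of C1 is C3, the carbonyl carbon of the ring ester. The whole step is drawn as `C[C:1]1(C)[C:3](=O)[O:4][C@H:9]1C(F)(F)F>>C[C:1](C)=[CH:9]C(F)(F)F.O=[C:3]=[O:4]`.

The starting material, `C[C:1]1(C)[C:3](=O)[O:4][C@H:9]1C(F)(F)F`, is a lactone with a ring of four atoms. Walking round it from C1 gives C3, then O4, then C9, and back to C1. On the product side stand `CC(C)=CC(F)(F)F`, an alkene with both methyl groups on one end and the trifluoromethyl group on the other, and `O=C=O`, carbon dioxide. Neither side carries a formal charge.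

The bookkeeping is short. C1-C3 breaks. C9-O4 breaks. With those two ring bonds gone, the ring falls into two pieces: one holds C1 and C9 with their groups, the other holds C3 with both of its oxygens. C1-C9 rises to a double bond, and that is the alkene. O4-C3 rises to a double bond, so the former ring oxygen becomes the second oxygen of carbon dioxide. The carbonyl oxygen on C3 stays where it is drawn, doubly bonded to C3.

No bond appears here between atoms that started apart: each pair on this list is already bonded in the lactone. The methyl groups, the trifluoromethyl group and the hydrogen on C9 are carried along untouched. The drawn stereocentre at C9 is gone in the product, where C9 is a doubly bonded carbon. C1 carries two methyl groups, so the alkene has no cis and trans forms.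

How high is the pass that takes this lactone apart into the two products?

Each number in a solvent rests on single points at the gas-phase geometries, in electronic energy at B3LYP-D3(BJ)/def2-SVP, and is set against the gas phase; the barrier is counted from the minimum at the reactant end of the path; up to 0.5 kcal/mol counts as about the same. For this loss of carbon dioxide, the calculation finds a barrier of 44.1 kcal/mol in the gas phase. Acetonitrile lowers the barrier by 0.5 kcal/mol in the conductor-like model and lowers it by 0.3 kcal/mol in SMD: both count as about the same as in the gas phase. Toluene lowers the barrier by 0.2 kcal/mol in the conductor-like model and leaves it unchanged to the tenth of a kcal/mol in SMD: both count as about the same as in the gas phase. Between the two solvents in the conductor-like model the barrier differs by 0.3 kcal/mol, which counts as about the same. Charges are IAO charges. The labelled atoms are C1, C3, O4 and C9 of `C[C:1]1(C)[C:3](=O)[O:4][C@H:9]1C(F)(F)F` as drawn: at them C1-C3 and C9-O4 break, C1-C9 rises to a double bond and O4-C3 rises to a double bond. At the transition state the labelled atoms bear 0.22 e more charge, signs aside, than at the reactant end of the path. In every 100 steps computed alike whose labelled atoms bear over 0.10 e more charge, signs aside, at the transition state, acetonitrile in the conductor-like model lowers the barrier in 73, raises it in 7 and leaves it about the same in 20: this step belongs to the 20 with about the same barrier; in SMD acetonitrile leaves this step's barrier about the same.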